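Consider the step `C[C:1](C)(O[C:7](N)=[O:5])[C:3](=O)O>>C[C:1]1(C)O[C:7]1(N)[O:5][C:3](=O)O`. The class of this step gathers steps that start from one molecule, drawn from two public data sets and recomputed at one level, in each of which, as here, a carbon-carbon bond forms, a carbon-oxygen bond forms, a carbon-carbon bond breaks and a carbon-oxygen double bond becomes a single bond. The sorting looks at the changing bonds and at which of them share an atom, at nothing beyond in the molecule; the members hold up to 10 non-hydrogen atoms.

C1-C7 and C3-O5 have to form, C1-C3 has to break, and C7-O5 drops to a single bond. The reactant is a carboxylic acid and a carbamate in one molecule, joined at C1. C1 bears two methyl groups, the ester oxygen of the carbamate and the carboxyl carbon C3. C3 bears a carbonyl oxygen and a hydroxyl group besides its bond to C1. C7 is the carbamate carbon: it bears an amino group, the ester oxygen that links it to C1, and the carbonyl oxygen O5. In the reactant, C1 and C7 stand two bonds apart through the ester oxygen, and O5 and C3 stand four bonds apart along the chain through C7, the ester oxygen and C1. At the saddle point the reacting atoms C1, C3, O5 and C7 form a ring of four atoms. The product holds a new three-membered ring, an oxirane, made up of C1, C7 and the ester oxygen and closed by the new bond C1-C7. C1 now bears the two methyl groups and its two ring bonds. C7 bears the amino group and O5 beside its two ring bonds. O5 links C7 to C3, which bears its carbonyl oxygen and hydroxyl group, and this end of the product is a monoester of carbonic acid.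

Measured from the minimum at the reactant end of the path, the two barriers share one level, B3LYP-D3(BJ)/def2-SVP in the gas phase, which also gave geometries and harmonic frequencies; in this class one molecule passes through the saddle point. A barrier with zero-point energy is the electronic barrier plus the change in the energy that vibrations retain at absolute zero. In electronic energy the barrier is 93.1 kcal/mol, with zero-point energy 90.2 kcal/mol: this step's correction comes to -2.9 kcal/mol. Over 118 counted steps of the class: a median correction of -2.3 kcal/mol, -3.8 kcal/mol to -1.5 kcal/mol for four in five; this step's correction lies inside that range. On a further step of the class take 2.3 kcal/mol off the electronic barrier and keep a margin of 1.5 kcal/mol: that held in at least four of five counted steps. What the median correction gives here, 90.8 kcal/mol, misses the computed 90.2 kcal/mol by 0.6 kcal/mol: inside the margin.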